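At the reactant end of the path stands `COC(=O)C[C:3](CC(=O)OC)([SiH3:2])[C:6]#[N:1]`, and the atoms of interest are gathered around C3. This carbon carries four groups: the silyl group through Si2, the cyano group through C6, and two identical arms, each a methylene group that ends in an ester group. Si2 bears three hydrogens besides C3. N1 is the terminal atom of the cyano group and is bonded to C6 alone, so Si2 and N1 are linked only through C3 and C6.

The step as drawn is `COC(=O)C[C:3](CC(=O)OC)([SiH3:2])[C:6]#[N:1]>>COC(=O)C[C:3](CC(=O)OC)=[C:6]=[N:1][SiH3:2]`. As drawn, from left to right, this step is a 1,3 shift of silicon from carbon to nitrogen in alpha-silyl nitriles. One bond forms, Si2-N1, and one breaks, Si2-C3. The drawing also rewrites the chain between them: C3-C6 rises to a double bond, and C6-N1, triple on the left, is double on the right. In the structure on the right, C6 has only C3 and N1 as neighbours, Si2 is bonded to N1 and its three hydrogens, and C3 keeps both ester arms.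

Two conventions apply to all that comes. Unless something else is named, barriers are counted from the minimum at the reactant end of the path and given in electronic energy, in the gas phase, at B3LYP-D3(BJ)/def2-SVP. Further, by bond order is meant the Wiberg bond order in the IAO basis.

On the climb, the atoms to watch are Si2, its old partner C3 and its new partner N1. The point at 24% of the stretch of the path in which the bonds change has an electronic energy at B3LYP-D3(BJ)/def2-SVP in the gas phase of 34.7 kcal/mol above the minimum at the reactant end of the path, with 2.49 Å for Si2-N1 (bond order 0.07), 2.20 Å for Si2-C3 (0.59).

Where does the transition state lie? The transition state comes at 45% of the stretch of the path in which the bonds change.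

How high does this saddle point stand? The calculation gives a 48.3 kcal/mol barrier at B3LYP-D3(BJ)/def2-SVP in the gas phase, in electronic energy, above the minimum at the reactant end of the path, next to a 46.8 kcal/mol barrier at ωB97M-V/def2-TZVP//B3LYP-D3(BJ)/def2-SVP in the gas phase, in electronic energy, above the minimum at the reactant end of the path.

How far have the bond changes come at the saddle point? Judged by how far the bond changes have come at the transition state, 52% on average (under 40% early, over 60% late), the transition state is central; the per cent of the stretch says where it lies on the way, which is another measure. Along the path the bonds change in one stage.

On the product side of the saddle point, the same three atoms, Si2, N1 and C3, are the ones to read. The point at 99% of the stretch of the path in which the bonds change has an electronic energy at B3LYP-D3(BJ)/def2-SVP in the gas phase of 20.4 kcal/mol above the minimum at the reactant end of the path, with 1.81 Å for Si2-N1 (bond order 0.76), 3.14 Å for Si2-C3 (0.04). The path goes on beyond the point at 99% of that stretch: the energy there is still 14.9 kcal/mol above the minimum at the product end of the path. The step comes with a 5.5 kcal/mol reaction energy at B3LYP-D3(BJ)/def2-SVP in the gas phase, in electronic energy, between the minima at the two ends of the path.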